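At the reactant end of the path stand two partners: `C[C:4]#[N+:6][S-:9]`, a nitrile sulfide, and `CO[C@@H](C)[CH:3]=[O:1]`, an aldehyde. In the nitrile sulfide a chain of three atoms runs from C4 through N6 to S9, and C4 carries a methyl group. In the aldehyde, C3 bears a hydrogen, is doubly bonded to O1, and is joined to a carbon that holds a methoxy group and a methyl group. The step as drawn is `C[C:4]#[N+:6][S-:9].CO[C@@H](C)[CH:3]=[O:1]>>CO[C@@H](C)[C@@H:3]1[S:9][N:6]=[C:4](C)[O:1]1`. The step drawn here, read from left to right, is a 1,3-dipolar cycloaddition of a nitrile sulfide to a carbonyl group.

Reading the two sides against each other, C4-O1 forms and S9-C3 forms. These two new bonds close a ring of five atoms: C3, S9, N6, C4 and O1. C4-N6 is drawn as a triple bond on the left and as a double bond on the right, and O1-C3 drops to a single bond. The carbon with the methoxy group stays outside the ring, attached to C3. What the drawing leaves open is the height of the climb and the place of the transition state.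

The level is B3LYP-D3(BJ)/def2-SVP in the gas phase and the energies are given in electronic energy, unless something else is named; a barrier is counted from the complex of the two partners. By bond order is meant the Wiberg bond order in the IAO basis, by charge the IAO charge. Along the path the bonds change in one stage.

The atom pairs to watch are C4 with O1 and S9 with C3. 2% into the stretch of the path in which the bonds change, the electronic energy at B3LYP-D3(BJ)/def2-SVP in the gas phase stands at 2.0 kcal/mol above the complex of the two partners; C4-O1 is 2.61 Å long (bond order 0.02), S9-C3 is 2.96 Å long (0.09).

Where does the transition state lie? The transition state comes at 51% of the stretch of the path in which the bonds change.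

What do C4-O1 and S9-C3 look like at that place? 51% into the stretch of the path in which the bonds change, the electronic energy at B3LYP-D3(BJ)/def2-SVP in the gas phase stands at 8.9 kcal/mol above the complex of the two partners; C4-O1 is 2.00 Å long (bond order 0.28), S9-C3 is 2.53 Å long (0.37).

How high is the climb? This step carries an 8.9 kcal/mol barrier in electronic energy above the complex of the two partners at B3LYP-D3(BJ)/def2-SVP in the gas phase. Right beside it stands a 10.1 kcal/mol barrier in electronic energy above the complex of the two partners at ωB97M-V/def2-TZVP//B3LYP-D3(BJ)/def2-SVP in the gas phase.

How far have the two forming bonds come at the transition state? The two forming bonds have made 33% of their change in bond order at the transition state, on average: by that measure (under 40% early, over 60% late) it is early; where it lies on the way, in per cent of the stretch, is another measure.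

The same atom pairs, C4 with O1 and S9 with C3, are now read once more. 75% into the stretch of the path in which the bonds change, the electronic energy at B3LYP-D3(BJ)/def2-SVP in the gas phase stands at 1.0 kcal/mol below the complex of the two partners; C4-O1 is 1.64 Å long (bond order 0.71), S9-C3 is 2.34 Å long (0.67).

The point at 75% of that stretch is not the path's end: its energy stands 25.7 kcal/mol above the minimum at the product end of the path. The calculation gives a reaction energy of -26.7 kcal/mol in electronic energy between the minima at the two ends of the path at B3LYP-D3(BJ)/def2-SVP in the gas phase. On the same geometries the more reliable ωB97M-V/def2-TZVP gives this step a reaction energy of -34.8 kcal/mol.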